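The bonds to be made in `C=CC[N+:8](=[CH2:7])[O-:5].C[Se][CH:9]=[CH2:1]>>C=CC[N:8]1[CH2:7][C@H:9]([Se]C)[CH2:1][O:5]1` are C7-C9 and O5-C1. The step drawn here, read from left to right, is a 1,3-dipolar cycloaddition of a nitrone to an alkene.

What else has to change in the drawn structures? C7-N8 drops to a single bond, and C9-C1 drops to a single bond. No bond breaks in the step as written: N8 stays joined to O5 by the single bond that links them on the left of the arrow.

What does the nitrone bring to the step? The open-chain molecule `C=CC[N+:8](=[CH2:7])[O-:5]` is built round N8, which carries the formal positive charge. N8 holds three groups: O5 with the formal negative charge, C7 as a methylene end doubly bonded to it, and an allyl group. The double bond of that allyl group lies outside the labelled atoms and stands unchanged on both sides of the arrow.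

What does the alkene bring? In `[CH2:1]=[CH:9][Se]C` the double bond joins C9 to C1. C9 bears one hydrogen and a selenium atom, and the selenium carries a methyl group. C1 is a methylene end with two hydrogens. As drawn, C7 attaches to the carbon that bears selenium, and O5 attaches to the methylene end.

What is new in the product? The molecule `C=CC[N:8]1[CH2:7][C@H:9]([Se]C)[CH2:1][O:5]1` holds a saturated five-membered ring of N8, C7, C9, C1 and O5. N8 and O5 bear no formal charge in it, and C9, with its selenium and its hydrogen, is a stereocentre drawn as one configuration.

What shape has the transition state? It is endo, and at the saddle point the reacting atoms form a ring of five atoms.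

On geometries from B3LYP-D3(BJ)/def2-SVP throughout: electronic energies in the gas phase, with barriers from the separated molecules. This step's barrier is 12.1 kcal/mol at M06-2X/def2-TZVP and 11.1 kcal/mol at ωB97M-V/def2-TZVP: it moves by -1.0 kcal/mol. Eight of ten of the 299 steps of its class computed alike show a move between -1.3 kcal/mol and -0.2 kcal/mol, with a median of -0.7 kcal/mol: this step lies inside that span. For a next step of this class computed alike: add the class's median to the barrier at M06-2X/def2-TZVP and allow for 0.6 kcal/mol: so near the sum came to the barrier at ωB97M-V/def2-TZVP in eight of ten or more of these steps. Held against this step: the sum, 11.4 kcal/mol, lies 0.3 kcal/mol from the barrier at ωB97M-V/def2-TZVP, 11.1 kcal/mol: inside the allowance.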